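Good morning, everyone. Take one member as your drawing, the trimethylsilyl one: `C[Si](C)(C)[N:2]=[N+:4]=[N-:9].FC(F)(F)OC[C:1]#[CH:3]>>C[Si](C)(C)[n:2]1[n:4][n:9][c:1](COC(F)(F)F)[cH:3]1`. On the left you see a chain of three nitrogens, N2, N4 and N9, and N2 carries the trimethylsilyl group through silicon. N9, at the other end of the chain, carries no group at all. Its partner is `[CH:3]#[C:1]COC(F)(F)F`, a terminal alkyne. C3 bears a hydrogen, and C1 bears a methylene with the trifluoromethoxy group on it.

Which bonds form? N2-C3 forms and N9-C1 forms, and the product `C[Si](C)(C)n1cc(COC(F)(F)F)nn1` has a five-membered ring. The reacting atoms form a ring of five atoms at the transition state. You can read all of this off the drawing, and the same two new bonds appear in every member of this series.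

What differs, then? The alkyne stays the same throughout, and the group on N2 changes. Here are the other three partners: `[N-]=[N+]=Nc1ccc(C(F)(F)F)cc1`, with the 4-(trifluoromethyl)phenyl group, `N#CCN=[N+]=[N-]`, with the cyanomethyl group, and `CS(=O)(=O)N=[N+]=[N-]`, with the methylsulfonyl group. Notice where the change sits: directly on a reacting atom, the nitrogen that takes up the bond to C3.

Now ask which atom is bonded to N2, and you can sort the four. In the 4-(trifluoromethyl)phenyl member it is a ring carbon, with the trifluoromethyl group at the opposite position of that ring. In the cyanomethyl member it is a methylene carbon, which carries the cyano group. Those two members attach through carbon. The trimethylsilyl member attaches through silicon, as you saw. The methylsulfonyl member attaches through sulfur, which also bears two oxygens and a methyl group.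

How high is the climb in each case? We need a common footing for the energies. The setting, unless another is named: electronic energy, ωB97M-V/def2-TZVP//B3LYP-D3(BJ)/def2-SVP, the gas phase, with a barrier measured from the separated molecules. Begin with one pair from the two kinds of attachment: in the calculation, the barrier in electronic energy above the separated molecules at ωB97M-V/def2-TZVP//B3LYP-D3(BJ)/def2-SVP in the gas phase for the methylsulfonyl member, 19.5 kcal/mol, is higher than that for the cyanomethyl member, 17.2 kcal/mol. For the remaining pair, the computed result is that the barrier in electronic energy above the separated molecules at ωB97M-V/def2-TZVP//B3LYP-D3(BJ)/def2-SVP in the gas phase for the trimethylsilyl member, 19.0 kcal/mol, and that for the 4-(trifluoromethyl)phenyl member, 18.2 kcal/mol, are about the same. The whole series spans a range of 2.3 kcal/mol between the lowest and the highest value of the barrier in electronic energy above the separated molecules at ωB97M-V/def2-TZVP//B3LYP-D3(BJ)/def2-SVP in the gas phase in the series.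

Which other quantity changes along with these barriers? Take one at a time, and begin with the whole reaction, from the separate reactants to the separate products. The calculation places the members in rising order of the reaction energy in electronic energy between the separate, relaxed molecules of the two sides at ωB97M-V/def2-TZVP//B3LYP-D3(BJ)/def2-SVP in the gas phase: the cyanomethyl member, -76.1 kcal/mol; the 4-(trifluoromethyl)phenyl member, -73.7 kcal/mol; the trimethylsilyl member, -70.3 kcal/mol; the methylsulfonyl member, -68.1 kcal/mol. Does the reaction energy go along with the barrier here?

Among the four members, in every pair that differs in both, the lower barrier in electronic energy above the separated molecules at ωB97M-V/def2-TZVP//B3LYP-D3(BJ)/def2-SVP in the gas phase goes with the lower reaction energy between the separate, relaxed molecules of the two sides.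

Now go to the transition state itself. By bond order is meant the Wiberg bond order in the IAO basis, by charge the IAO charge, at B3LYP-D3(BJ)/def2-SVP. How far have the new bonds come? The transition state is early in all four members.

Look next at N2-C3, the bond to the atom that carries the group: in rising order of the length of N2-C3 at the transition state: the methylsulfonyl member, 2.12 Å, and the trimethylsilyl member, 2.12 Å, about the same; the 4-(trifluoromethyl)phenyl member, 2.19 Å, and the cyanomethyl member, 2.19 Å, about the same. And what about the other new bond in each member? N2-C3 at the transition state of the trimethylsilyl member, 2.12 Å, is shorter than N9-C1, 2.20 Å, and N9-C1 at the transition state of the methylsulfonyl member, 2.23 Å, is longer than N2-C3, 2.12 Å. Turn to the two members attached through carbon: N2-C3 at the transition state of the 4-(trifluoromethyl)phenyl member, 2.19 Å, and N9-C1, 2.18 Å, are about the same. The remaining case shows N2-C3 at 2.19 Å and N9-C1 at 2.22 Å at the transition state of the cyanomethyl member. For that same structure, at the transition state of the cyanomethyl member, N2-C3 and N9-C1 are about equally far along.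

The charges come next, beginning at N9, the nitrogen at the free end of the chain. The optimised structures line up in rising order of the charge on N9 at the transition state: the trimethylsilyl member, -0.20 e; the 4-(trifluoromethyl)phenyl member, -0.14 e, and the cyanomethyl member, -0.14 e, about the same; the methylsulfonyl member, -0.11 e. Does the charge on N9 go along with the barrier?

Among the four members, in two of the three pairs that differ in both, the lower barrier in electronic energy above the separated molecules at ωB97M-V/def2-TZVP//B3LYP-D3(BJ)/def2-SVP in the gas phase goes with the more negative charge on N9 at the transition state, in the other one with the less negative: the two do not go one way together.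

Move on to N2, the atom that carries the group, where the calculation arranges the members in rising order of the charge on N2 at the transition state: the methylsulfonyl member, -0.43 e, and the trimethylsilyl member, -0.42 e, about the same; the cyanomethyl member, -0.20 e; the 4-(trifluoromethyl)phenyl member, -0.16 e. Does the charge on N2 go along with the barrier?

Among the four members, in every pair that differs in both, the lower barrier in electronic energy above the separated molecules at ωB97M-V/def2-TZVP//B3LYP-D3(BJ)/def2-SVP in the gas phase goes with the less negative charge on N2 at the transition state.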